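Faced with the structures, the forecaster reasoned that an alkyl azide should react sluggishly with an alkene. The step in question is drawn as `COC[N:9]=[N+:6]=[N-:8].C/[CH:3]=[CH:4]/OC(F)(F)F>>COC[N:9]1[N:6]=[N:8][C@H:4](OC(F)(F)F)[C@H:3]1C`. The step drawn here, read from left to right, is a 1,3-dipolar cycloaddition of an azide to an alkene. Partner A is `COC[N:9]=[N+:6]=[N-:8]`, which bears N6, N8 and N9, and partner B is `C/[CH:3]=[CH:4]/OC(F)(F)F`, which bears C3 and C4. The azide chain runs from N9 through N6 to N8, and N9 carries the methoxymethyl group. On the other molecule, C3 bears the methyl group and C4 bears the trifluoromethoxy group. The product is `COC[N:9]1[N:6]=[N:8][C@H:4](OC(F)(F)F)[C@H:3]1C`, a ring of five atoms made up of N9, N6, N8, C4 and C3. Two bonds form, N9-C3 and N8-C4. The C3-C4 bond drops to a single bond, and so does N9-N6.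

The forecaster reasoned that the oxygen on C4 would be a weakened donor, with the trifluoromethyl group pulling density off it. The forecaster argued that the filled orbital of the alkene would then meet the empty orbital of the azide. That filled orbital should have its larger coefficient on C3, and the forecaster mistakenly took the empty orbital to be largest on N9, though in an azide it is larger on the unsubstituted end, N8. On that mistaken premise, N9-C3 would be the more advanced new bond, with N8-C4 lagging and noticeably longer at the saddle point. The forecaster judged that a trans-disubstituted alkene would resist the step and that the trifluoromethoxy group would do little to compensate. From these points the forecaster inferred a value for the barrier. The forecaster assumed that the step would be only mildly exothermic. The transition state should then sit roughly midway along the path, with both forming bonds still long. The forecaster concluded that the position would be central, and it guessed a separate length for each forming bond.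

Now the calculation, beginning with the question of how high the climb is. The level is ωB97M-V/def2-TZVP//B3LYP-D3(BJ)/def2-SVP in the gas phase, the energies are given in electronic energy and a barrier is counted from the separated molecules, unless something else is named. A first estimate comes to a barrier of 16.4 kcal/mol in electronic energy above the separated molecules at B3LYP-D3(BJ)/def2-SVP in the gas phase. The calculation gives the reference figure as a barrier of 24.2 kcal/mol in electronic energy above the separated molecules at ωB97M-V/def2-TZVP//B3LYP-D3(BJ)/def2-SVP in the gas phase. The blind forecast of 20.0 kcal/mol for the barrier in electronic energy above the separated molecules at ωB97M-V/def2-TZVP//B3LYP-D3(BJ)/def2-SVP in the gas phase came out 4.2 kcal/mol too low. For the step as a whole there is a -33.7 kcal/mol reaction energy in electronic energy between the separate, relaxed molecules of the two sides at ωB97M-V/def2-TZVP//B3LYP-D3(BJ)/def2-SVP in the gas phase. At this level the step is more exothermic than the forecaster assumed.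

What does the climb demand of each molecule? The path asks for 23.0 kcal/mol of electronic energy to distort partner A into its transition-state shape at B3LYP-D3(BJ)/def2-SVP in the gas phase. It also asks for 11.3 kcal/mol of electronic energy to distort partner B into its transition-state shape at B3LYP-D3(BJ)/def2-SVP in the gas phase. Against these stands an electronic interaction energy of -17.8 kcal/mol between the two distorted partners at the transition state at B3LYP-D3(BJ)/def2-SVP in the gas phase.

The next question is how the electrons have moved at the saddle point, and how far each bond has come. On these matters, the bond orders are of Wiberg's kind, in the IAO basis and the charges are IAO charges, at B3LYP-D3(BJ)/def2-SVP. Between the molecules, partner A has taken up 0.06 e of charge at the transition state, and partner B has given up 0.06 e of charge at the transition state. The terminal nitrogen that carries the methoxymethyl group starts as N9 with a charge of -0.33 e at the reactant end of the path and then appears as N9 with a charge of -0.23 e at the transition state. The new bonds show an N9-C3 bond order of 0.33 and an N8-C4 bond order of 0.36. Inside the two molecules the optimised structure has an N9-N6 bond order of 1.42, a C3-C4 bond order of 1.49 and an N6-N8 bond order of 2.08. N9-C3 stands at 34% of its change in bond order, and N8-C4 stands at 36% of its change in bond order. The two forming bonds have made 35% of their change in bond order on average. The blind forecast that the transition state would be central does not hold: the saddle point is early.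

What of the course of the path? Along the path the bonds change in one stage, and along the path N8-C4 and N9-C3 change together. At the transition state, N8-C4 and N9-C3 are about equally far along. The saddle point carries a single imaginary frequency of 406i cm-1. N9-C3 makes up 38% of the stretching of the two forming bonds in the imaginary mode, and N8-C4 makes up 62% of the stretching of the two forming bonds in the imaginary mode.

The distances remain. The finished ring has an N9-C3 distance of 1.47 Å at the product end of the path and an N8-C4 distance of 1.48 Å. At the saddle point the structure has an N9-C3 distance of 2.13 Å at the transition state. The forecast of 2.08 Å for N9-C3 came out 0.05 Å too short, which counts as a hit. The other forming bond shows an N8-C4 distance of 2.14 Å. The forecast of 2.32 Å for N8-C4 came out 0.18 Å too long.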